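Start with the structures as drawn: `Clc1ccc([CH:2]=[N+:7]=[N-:6])cc1.c1coc([C:8]#[CH:1])n1>>Clc1ccc([C@@H:2]2[N:7]=[N:6][CH:1]=[C:8]2c2ncco2)cc1`. The chlorophenyl ring sits on C2 of the diazo compound `[N-:6]=[N+:7]=[CH:2]c1ccc(Cl)cc1`, with N7 and then the end nitrogen N6 beyond it. On the alkyne `[CH:1]#[C:8]c1ncco1`, C1 carries hydrogen and C8 carries the oxazol-2-yl group. The second member uses the same diazo compound with the alkyne `[CH:1]#[C:8]c1ccoc1`, where C8 carries the 3-furyl group. Two bonds form, C2-C8 and N6-C1, and C2, N7, N6, C1 and C8 end up in a ring of five atoms. The group on C8 is the one change, and it sits directly on an atom of the new C2-C8 bond.

The forecaster reasoned that the furan ring would act as a mild donor into the triple bond. It expected that to raise the alkyne's accepting orbital and to weaken the interaction with the nucleophilic diazo carbon. The forecaster reasoned that the oxazol-2-yl group would be strongly electron-poor and would pull density out of the triple bond. That should lower the accepting orbital and give a better match with the diazo carbon. The forecaster expected the oxazol-2-yl member to have the lower barrier, and it also guessed the size of the gap.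

Unless the sentence names something else, read every energy as electronic energy at ωB97M-V/def2-TZVP on geometries from B3LYP-D3(BJ)/def2-SVP in the gas phase and every barrier as measured from the separated molecules. The blind forecast that the oxazol-2-yl member would have the lower barrier holds: the barrier in electronic energy above the separated molecules at ωB97M-V/def2-TZVP//B3LYP-D3(BJ)/def2-SVP in the gas phase for the 3-furyl member, 16.4 kcal/mol, is higher than that for the oxazol-2-yl member, 10.8 kcal/mol. On the size of that gap, the blind forecast of 2.5 kcal/mol for the gap by which the oxazol-2-yl member would lie below the other, both barriers taken in electronic energy above the separated molecules at ωB97M-V/def2-TZVP//B3LYP-D3(BJ)/def2-SVP in the gas phase, came out 3.1 kcal/mol too small. In the calculation, the barrier in electronic energy above the separated molecules at ωB97M-V/def2-TZVP//B3LYP-D3(BJ)/def2-SVP in the gas phase of the 3-furyl member lies 5.6 kcal/mol above that of the oxazol-2-yl member.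

Now to the transition states, taking the bonds in turn. Each ring sits on C8. The bond to ask about next is C2-C8, the one that reaches that atom. The other new bond, N6-C1, closes the ring at the alkyne end that carries hydrogen. For how far each bond has come, the bond orders are of Wiberg's kind, in the IAO basis, at B3LYP-D3(BJ)/def2-SVP. The optimised structure has C2-C8 at 2.27 Å and N6-C1 at 2.26 Å at the transition state of the oxazol-2-yl member. In the 3-furyl case the calculation has C2-C8 at 2.29 Å and N6-C1 at 2.18 Å at the transition state of the 3-furyl member. The two members are about the same in the C2-C8 distance, the mean share of their change in bond order that the two forming bonds have made and the synchronicity, all at the transition state. What differs is the other bond: N6-C1 at the transition state of the 3-furyl member, 2.18 Å, is shorter than that bond at the transition state of the oxazol-2-yl member, 2.26 Å. Within the 3-furyl member, at the transition state of the 3-furyl member, N6-C1 and C2-C8 are about equally far along. As for the position along the path, the transition state is early in both members.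

The products are `Clc1ccc([C@@H:2]2[N:7]=[N:6][CH:1]=[C:8]2c2ncco2)cc1` and `Clc1ccc([C@H:2]2[N:7]=[N:6][CH:1]=[C:8]2c2ccoc2)cc1`, each with N6 and N7 joined by a double bond and C8 doubly bonded to C1. At that end of the path, the calculation finds that the reaction energy in electronic energy between the separate, relaxed molecules of the two sides at ωB97M-V/def2-TZVP//B3LYP-D3(BJ)/def2-SVP in the gas phase for the oxazol-2-yl member, -57.8 kcal/mol, is lower than that for the 3-furyl member, -54.4 kcal/mol. A second computed pair of barriers belongs here: the barrier in electronic energy above the separated molecules at B3LYP-D3(BJ)/def2-SVP in the gas phase for the 3-furyl member, 12.9 kcal/mol, is higher than that for the oxazol-2-yl member, 7.3 kcal/mol.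

How does the N6-C1 distance at the transition state go with the barrier in this pair?

In this pair the lower barrier in electronic energy above the separated molecules at ωB97M-V/def2-TZVP//B3LYP-D3(BJ)/def2-SVP in the gas phase goes with the longer N6-C1 distance at the transition state.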